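Start with the drawing: `CC(C)(C1CCC1)[C:1]#[CH:9].C[B:4](Cl)[Cl:8]>>CC(C)(C1CCC1)/[C:1](=[CH:9]/[Cl:8])[B:4](C)Cl`. The alkyne end C1 carries a quaternary carbon, and that carbon holds two methyl groups and a cyclobutane ring; the other alkyne end, C9, carries only its hydrogen. On the boron side, B4 holds a methyl group and two chlorines, and Cl8 is one of those chlorines. Two bonds form, C1-B4 and C9-Cl8, and B4-Cl8 breaks. As drawn, from left to right, this step is a haloboration of an alkyne, boron and the halogen adding to one side over four centres. Boron ends up on the carbon with the quaternary group, and the chlorine ends up on the carbon with the hydrogen.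

Anyone planning this addition has two questions. How high is the barrier, and how far does that figure differ from one level of theory to the next? And what happens to the reaction energy across those levels?

The saddle point and the minima on both sides were optimised at B3LYP-D3(BJ)/def2-SVP, and every other level here is a single point on those structures. The setting, unless another is named: electronic energy, B3LYP-D3(BJ)/def2-SVP, the gas phase, with a barrier measured from the separated molecules. On that footing the step has to clear a barrier of 15.3 kcal/mol above the separated molecules, in electronic energy at B3LYP-D3(BJ)/def2-SVP in the gas phase. The overall balance comes to a -13.5 kcal/mol reaction energy between the separate, relaxed molecules of the two sides, in electronic energy at B3LYP-D3(BJ)/def2-SVP in the gas phase.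

Now remove the dispersion term and keep the basis set. That leaves a barrier of 25.9 kcal/mol above the separated molecules, in electronic energy at B3LYP/def2-SVP//B3LYP-D3(BJ)/def2-SVP in the gas phase. At B3LYP-D3(BJ)/def2-SVP, in electronic energy, the D3(BJ) dispersion term lowers the barrier, counted from the separated molecules, by 10.6 kcal/mol. For the two sides, the same switch gives a -2.4 kcal/mol reaction energy between the separate, relaxed molecules of the two sides, in electronic energy at B3LYP/def2-SVP//B3LYP-D3(BJ)/def2-SVP in the gas phase.

Next, put the dispersion term back and change the basis set alone. The step now has a barrier of 19.5 kcal/mol above the separated molecules, in electronic energy at B3LYP-D3(BJ)/def2-TZVP//B3LYP-D3(BJ)/def2-SVP in the gas phase. Going from B3LYP-D3(BJ)/def2-SVP to B3LYP-D3(BJ)/def2-TZVP//B3LYP-D3(BJ)/def2-SVP, in electronic energy in the gas phase, raises the barrier, counted from the separated molecules, by 4.2 kcal/mol. Across the whole reaction there is a -9.6 kcal/mol reaction energy between the separate, relaxed molecules of the two sides, in electronic energy at B3LYP-D3(BJ)/def2-TZVP//B3LYP-D3(BJ)/def2-SVP in the gas phase.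

The next level keeps that basis set and swaps the functional. It brings a barrier of 21.5 kcal/mol above the separated molecules, in electronic energy at M06-2X/def2-TZVP//B3LYP-D3(BJ)/def2-SVP in the gas phase. Going from B3LYP-D3(BJ)/def2-SVP to M06-2X/def2-TZVP//B3LYP-D3(BJ)/def2-SVP, in electronic energy in the gas phase, raises the barrier, counted from the separated molecules, by 6.2 kcal/mol. Its balance for the two sides is a -8.6 kcal/mol reaction energy between the separate, relaxed molecules of the two sides, in electronic energy at M06-2X/def2-TZVP//B3LYP-D3(BJ)/def2-SVP in the gas phase.

Two levels remain, both back on the basis set of the optimisation. The first of them brings a barrier of 12.3 kcal/mol above the separated molecules, in electronic energy at PBE0-D3(BJ)/def2-SVP//B3LYP-D3(BJ)/def2-SVP in the gas phase. Going from B3LYP-D3(BJ)/def2-SVP to PBE0-D3(BJ)/def2-SVP//B3LYP-D3(BJ)/def2-SVP, in electronic energy in the gas phase, lowers the barrier, counted from the separated molecules, by 3.0 kcal/mol. Its balance is a -16.4 kcal/mol reaction energy between the separate, relaxed molecules of the two sides, in electronic energy at PBE0-D3(BJ)/def2-SVP//B3LYP-D3(BJ)/def2-SVP in the gas phase.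

The second brings a barrier of 17.3 kcal/mol above the separated molecules, in electronic energy at ωB97X-D/def2-SVP//B3LYP-D3(BJ)/def2-SVP in the gas phase. Its balance is a -14.0 kcal/mol reaction energy between the separate, relaxed molecules of the two sides, in electronic energy at ωB97X-D/def2-SVP//B3LYP-D3(BJ)/def2-SVP in the gas phase. Going from B3LYP-D3(BJ)/def2-SVP to ωB97X-D/def2-SVP//B3LYP-D3(BJ)/def2-SVP, in electronic energy in the gas phase, raises the barrier, counted from the separated molecules, by 2.0 kcal/mol.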